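`O=C(Nc1ccc(C(F)(F)F)cc1)c1c[n:4][n:7](-[c:2]2[cH:5]ccc(Cl)[c:6]2[Cl:9])[c:1]1[CH3:8]`

The part that moves is the bond N7-C2, which joins the pyrazole ring to a benzene ring carrying chlorine on neighbouring carbons: `O=C(Nc1ccc(C(F)(F)F)cc1)c1c[n:4][n:7](-[c:2]2[cH:5]ccc(Cl)[c:6]2[Cl:9])[c:1]1[CH3:8]`. The step is the passage of two linked aromatic rings through a common plane. The task is to follow this turn from the drawing and to put a figure on its barrier. The neural network potential OrbMol v2 produced both geometries and energies. The amide on the pyrazole, which leads out to a second benzene ring with its trifluoromethyl group, lies away from the axis. Next to the axis, C1 bears a methyl group, N4 is bare, C6 bears a chlorine and C5 bears a hydrogen. Going through the plane brings C1 past C5 and N4 past C6. Only this passage was computed, not the one that brings C1 past C6.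

Working from the drawing alone, the forecaster saw one real obstacle on each ring, the methyl on C1 and the chlorine on C6, and judged this the easier planar passage because those groups lay on opposite sides, whereas methyl against chlorine would have cost far more. At the start the rings were expected to stand nearly perpendicular, since both groups pushed against planarity, conjugation across a nitrogen-aryl bond was weak, and the second chlorine buttressed the first and kept it from bending away. Some residual overlap and the small hydrogen on C5 were thought to hold the twist a little short of a full right angle. Forcing the rings flat was taken to incur a penalty on each side: the methyl hydrogens crowded the hydrogen on C5, though the wider exterior angles of the five-membered ring eased this, and the lone pair on N4 repelled the electron-rich chlorine. Regained conjugation and in-plane splaying of the bonds were counted as a partial offset. The amide was dismissed as too remote, its electron withdrawal only slightly reducing the lone pair repulsion. On these grounds the forecaster committed to a modest barrier.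

The calculated path begins with the torsion about the moving bond. In the form it leaves the twist about N7-C2 is about 70°, at the transition state 1°, in the form it reaches about 75°. The forecast of 75° for the twist at the start was about 5° too wide. The torsion angle C1-N7-C2-C6 measures -179° at the saddle. The contacts at the ring edges come next. At the transition state, where C1 meets C5, H8···H5 is down to 1.97 Å, and at the transition state, where N4 meets C6, N4···Cl9 is down to 2.78 Å. The geometry around the axis completes the picture. The angle N7-C2-C6 is 120° in the form it leaves, 124° at the transition state and 120° in the form it reaches. In the form it leaves N7-C2 is 1.42 Å, at the transition state 1.44 Å, in the form it reaches 1.42 Å. The potential was built to copy ωB97M-V with def2-TZVPD. The energies come last. Gas-phase electronic energy is meant, counted from the starting form. The path crosses a saddle point 14.8 kcal/mol above the start. One initial conformer lies behind the barrier. End minus start is 0.3 kcal/mol, too little to call one the lower. The guess of 6.5 kcal/mol for the barrier proved 8.3 kcal/mol too low.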